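Let me start with the drawing. The step is `C[CH2:4][OH:8].C[C:3](C)=[N:1]CC#N>>C[CH:4]=[O:8].C[CH:3](C)[NH:1]CC#N`. On the left, C4 carries a methyl group, one plain hydrogen, H4 and O8, and O8 carries H8. The second molecule has C3 with two methyl groups, joined by a double bond to N1. N1 carries a methylene group, and that methylene group ends in the cyano group.

As drawn, from left to right, this step is an uncatalysed transfer of two hydrogens from an alcohol to an imine.

Now I read the atoms across the arrow. On the right, the former H4 sits on C3 and the former H8 sits on N1. C4 has a double bond to O8 and keeps its methyl group. C3 keeps both methyl groups. N1 keeps its methylene group, and the cyano group is drawn alike on both sides.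

That settles my list. H4-C3 forms. H8-N1 forms. H4-C4 breaks. O8-H8 breaks. C4-O8 rises to a double bond, and C3-N1 drops to a single bond. Two bonds form, two break, and each of the two moving hydrogens goes from one heavy atom to another.

I pin down my terms now. Unless the sentence names something else, read every energy as electronic energy at B3LYP-D3(BJ)/def2-SVP in the gas phase and every barrier as measured from the complex of the two partners. Bond orders are Wiberg bond orders in the IAO basis.

I want the top of the path located. Where does the transition state lie? The transition state comes at 45% of the stretch of the path in which the bonds change. I stop there and watch H4 and H8, and the four bonds they belong to. In the calculation, 45% of the way along the stretch of the path in which the bonds change, the electronic energy at B3LYP-D3(BJ)/def2-SVP in the gas phase lies 29.8 kcal/mol above the complex of the two partners; H4-C3 measures 1.51 Å (bond order 0.33), H8-N1 measures 1.16 Å (0.57), H4-C4 measures 1.28 Å (0.58), O8-H8 measures 1.33 Å (0.32).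

How far have the forming and breaking bonds come by then? Early or late is judged here by the bond orders: on average the four forming and breaking bonds have come 49% of their way at the transition state (early under 40%, late over 60%), which makes it central; the place on the way, in per cent of the stretch, is a second measure.

How high is the climb to this point? The calculation gives a 29.8 kcal/mol barrier at B3LYP-D3(BJ)/def2-SVP in the gas phase, in electronic energy, above the complex of the two partners. Beside it the calculation places a 37.1 kcal/mol barrier at ωB97M-V/def2-TZVP//B3LYP-D3(BJ)/def2-SVP in the gas phase, in electronic energy, above the complex of the two partners.

The path has a single stage. I turn to C3 and N1, the atoms that receive H4 and H8, and to what remains on C4 and O8. Then, in the computed path, 77% of the way along the stretch of the path in which the bonds change, the electronic energy at B3LYP-D3(BJ)/def2-SVP in the gas phase lies 12.9 kcal/mol above the complex of the two partners; H4-C3 measures 1.13 Å (bond order 0.81), H8-N1 measures 1.02 Å (0.81), H4-C4 measures 1.73 Å (0.11), O8-H8 measures 1.66 Å (0.09).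

From the point at 77% of that stretch the energy has 18.8 kcal/mol yet to fall to the minimum at the product end of the path. The calculation assigns the step a reaction energy of -5.9 kcal/mol at B3LYP-D3(BJ)/def2-SVP in the gas phase, in electronic energy, between the minima at the two ends of the path.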